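`C[n:6]1[n:9][c:4](C2CC2)[o:3][c:8]1=O`

The bonds to find in this reaction are C4-O3 and N6-C8, both inside the ring on the left of `C[n:6]1[n:9][c:4](C2CC2)[o:3][c:8]1=O>>C[N-:6][N+:9]#[C:4]C1CC1.O=[C:8]=[O:3]`. The step drawn here, read from left to right, is a loss of carbon dioxide from a 1,3,4-oxadiazol-2(3H)-one to a nitrile imine.

The reactant is a ring of five atoms, read around as N6, N9, C4, O3, C8 and back to N6. Two of its ring bonds are the ones that break: C4-O3 ties the ring oxygen to the carbon that bears the cyclopropyl group, and N6-C8 ties the methyl-bearing nitrogen to the carbonyl carbon. C8 carries an oxygen outside the ring as a carbonyl group, and it is joined to O3 by a single bond as drawn. N6 has three neighbours: the methyl carbon, N9 and C8. N9 has two neighbours, N6 and C4, and it is drawn with a double bond to C4. C4 has O3, N9 and a carbon of the cyclopropyl ring, which stands outside the reacting atoms. The reactant is a neutral molecule with no formal charges.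

Breaking C4-O3 and N6-C8 opens the ring at two places and gives two fragments. C8-O3 rises to a double bond, and C8 now bears two double bonds to oxygen, as carbon dioxide, `O=C=O`. The other fragment, `C[N-:6][N+:9]#[C:4]C1CC1`, is an open chain: C4-N9 rises to a triple bond, N9 bears a positive formal charge, and N6, still bonded to N9, bears a negative formal charge beside its methyl group.

Gas phase, electronic energies, barriers from the reactant at its lowest located minimum; the geometries come from B3LYP-D3(BJ)/def2-SVP. This step's barrier is 55.9 kcal/mol at M06-2X/def2-TZVP and 57.3 kcal/mol at ωB97M-V/def2-TZVP: it moves by +1.4 kcal/mol. That move has a median of +0.8 kcal/mol in its class (82 steps computed alike) and runs from +0.5 kcal/mol to +1.4 kcal/mol in eight of ten: this step lies at the upper edge of that span. What to allow for on a next step of this class computed alike: 0.6 kcal/mol around the barrier at M06-2X/def2-TZVP with the class's median added, as in eight of ten or more of these steps. For this step too the sum came within the allowance: 56.7 kcal/mol, 0.6 kcal/mol from its barrier at ωB97M-V/def2-TZVP; taken as it is, the barrier at M06-2X/def2-TZVP misses that at ωB97M-V/def2-TZVP by 1.4 kcal/mol; this step is itself among the 82 steps counted.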